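Let us put both rings on the board, `CCC(=O)C1=CC(=O)C(=O)O1` and `CC(=O)N(C)C1=CC(=O)C(=O)O1`. Each is a five-membered ring holding one oxygen. With labels, as in `CCC(=O)[C:1]1=[CH:4][C:8](=O)[C:3](=[O:5])[O:7]1`, C1 is double-bonded to C4 and single-bonded to the ring oxygen O7, and O7 is bonded to C3, the carbon that carries O5. C3 sits next to C8, the other ring carbonyl carbon.

The reaction, `CCC(=O)[C:1]1=[CH:4][C:8](=O)[C:3](=[O:5])[O:7]1>>CCC(=O)[C:1]([CH:4]=[C:8]=O)=[O:7].[C-:3]#[O+:5]`, takes C3 and O5 out as carbon monoxide. O7-C3 breaks, C3-C8 breaks, O7-C1 rises to a double bond, C8-C4 rises to a double bond, C3-O5 rises to a triple bond and C4-C1 drops to a single bond.

One thing differs between our two rings: the group on C1. One ring carries a propanoyl group there and the other an acetyl(methyl)amino group. The change sits on an atom shared by O7-C1 and C4-C1, one bond away from O7, where O7-C3 breaks.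

From the structures one would expect the nitrogen lone pair of the acetyl(methyl)amino group to push through C1 and C4 into the C8 carbonyl. The forecaster reasoned that this delocalization would stabilize the closed ring more than the transition state and that the barrier would go up. The forecaster argued that the propanoyl ketone would pull electron density out of the ring double bond and weaken the delocalization in the reactant. It concluded that the propanoyl member should have the lower barrier by a moderate margin.

For the energies that come now, barriers are counted from the reactant at its lowest located minimum; unless something else is named they are given in electronic energy, in the gas phase, at ωB97M-V/def2-TZVP//B3LYP-D3(BJ)/def2-SVP. As to which member sits where, the blind forecast that the propanoyl member would have the lower barrier does not hold: the barrier in electronic energy above the reactant at its lowest located minimum at ωB97M-V/def2-TZVP//B3LYP-D3(BJ)/def2-SVP in the gas phase for the propanoyl member, 25.1 kcal/mol, is higher than that for the acetyl(methyl)amino member, 22.9 kcal/mol. The blind forecast of 3.0 kcal/mol for the gap by which the propanoyl member would lie below the other, both barriers taken in electronic energy above the reactant at its lowest located minimum at ωB97M-V/def2-TZVP//B3LYP-D3(BJ)/def2-SVP in the gas phase, came out 5.2 kcal/mol too large. Read from one member to the other, the barrier in electronic energy above the reactant at its lowest located minimum at ωB97M-V/def2-TZVP//B3LYP-D3(BJ)/def2-SVP in the gas phase of the propanoyl member lies 2.2 kcal/mol above that of the acetyl(methyl)amino member.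

Now we look inside each transition state, taking the breaking bonds one at a time. By bond order is meant the Wiberg bond order in the IAO basis, at B3LYP-D3(BJ)/def2-SVP. Beginning at O7, the atom bonded to C1, the two members are about the same in the mean share of their change in bond order that the two breaking bonds have made, the share of its change in bond order that O7-C3 has made and the synchronicity, all at the transition state. Then we go round the ring to C3-C8, the bond joining the two carbonyl carbons. There, the share of its change in bond order that C3-C8 has made at the transition state of the acetyl(methyl)amino member, 58%, is larger than that at the transition state of the propanoyl member, 52%.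

Setting the two bonds against each other inside each structure, at the transition state of the acetyl(methyl)amino member, C3-C8 is less advanced than O7-C3. At the transition state of the propanoyl member, C3-C8 is less advanced than O7-C3. Along the path, the transition state is late in both members.

At the end of the step, with the open chain and carbon monoxide apart, the reaction energy in electronic energy between the separate, relaxed molecules of the two sides at ωB97M-V/def2-TZVP//B3LYP-D3(BJ)/def2-SVP in the gas phase for the acetyl(methyl)amino member, 8.3 kcal/mol, and that for the propanoyl member, 7.5 kcal/mol, are about the same. Finally, back to the barriers, the barrier in electronic energy above the reactant at its lowest located minimum at B3LYP-D3(BJ)/def2-SVP in the gas phase for the acetyl(methyl)amino member, 23.6 kcal/mol, and that for the propanoyl member, 24.4 kcal/mol, are about the same.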